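We have bonds to make and bonds to break, and the step as drawn is `CC(C)(C1CCC1)[C:3]#[CH:9].Cl[B:5](Cl)[Cl:7]>>CC(C)(C1CCC1)/[C:3](=[CH:9]/[Cl:7])[B:5](Cl)Cl`: C3-B5 forms, C9-Cl7 forms and B5-Cl7 breaks. C3-C9 is drawn triple on the left and double on the right. C3 carries a quaternary carbon with two methyl groups and a cyclobutane ring, and C9 carries the hydrogen. Boron B5 holds three chlorines on the left and two on the right, and the third, Cl7, stands on C9 in the product. As drawn, from left to right, this step is a haloboration of an alkyne, boron and the halogen adding to one side over four centres.

We optimise the saddle point and the minima on both sides at B3LYP-D3(BJ)/def2-SVP, and every other level here is a single point on those same geometries. What is open is plain enough. How high is the barrier of this step? What is its reaction energy? How far do those two numbers differ from level to level?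

The level is B3LYP-D3(BJ)/def2-SVP in the gas phase, the energies are given in electronic energy and a barrier is counted from the separated molecules, unless something else is named. The calculation finds a 12.7 kcal/mol barrier at B3LYP-D3(BJ)/def2-SVP in the gas phase, in electronic energy, above the separated molecules. Across the whole step we then have a -17.0 kcal/mol reaction energy at B3LYP-D3(BJ)/def2-SVP in the gas phase, in electronic energy, between the separate, relaxed molecules of the two sides.

Now the other levels, one name at a time. We start with the level whose name differs from the geometry's own in the dispersion term alone. What does it give for the climb? It gives a 23.7 kcal/mol barrier at B3LYP/def2-SVP//B3LYP-D3(BJ)/def2-SVP in the gas phase, in electronic energy, above the separated molecules. For the whole step it carries a -5.8 kcal/mol reaction energy at B3LYP/def2-SVP//B3LYP-D3(BJ)/def2-SVP in the gas phase, in electronic energy, between the separate, relaxed molecules of the two sides. Set against B3LYP-D3(BJ)/def2-SVP, B3LYP/def2-SVP//B3LYP-D3(BJ)/def2-SVP raises the barrier, counted from the separated molecules, by 11.0 kcal/mol; both barriers are in electronic energy in the gas phase.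

Next we keep the functional of the geometry's own level, dispersion term included, and change the basis set. That single point returns a 12.8 kcal/mol barrier at B3LYP-D3(BJ)/6-31G(d)//B3LYP-D3(BJ)/def2-SVP in the gas phase, in electronic energy, above the separated molecules. Beside it stands a -17.8 kcal/mol reaction energy at B3LYP-D3(BJ)/6-31G(d)//B3LYP-D3(BJ)/def2-SVP in the gas phase, in electronic energy, between the separate, relaxed molecules of the two sides. Set against B3LYP-D3(BJ)/def2-SVP, B3LYP-D3(BJ)/6-31G(d)//B3LYP-D3(BJ)/def2-SVP moves the barrier, counted from the separated molecules, by 0.1 kcal/mol: the two values count as about the same; both barriers are in electronic energy in the gas phase.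

Then we change the functional and the basis set in one move. Here we read an 18.1 kcal/mol barrier at M06-2X/6-311+G(d,p)//B3LYP-D3(BJ)/def2-SVP in the gas phase, in electronic energy, above the separated molecules. With it comes a -12.5 kcal/mol reaction energy at M06-2X/6-311+G(d,p)//B3LYP-D3(BJ)/def2-SVP in the gas phase, in electronic energy, between the separate, relaxed molecules of the two sides. Set against B3LYP-D3(BJ)/def2-SVP, M06-2X/6-311+G(d,p)//B3LYP-D3(BJ)/def2-SVP raises the barrier, counted from the separated molecules, by 5.4 kcal/mol; both barriers are in electronic energy in the gas phase.

The last level goes back to the basis set of the geometry's own level, under another functional. This single point yields a 15.3 kcal/mol barrier at ωB97X-D/def2-SVP//B3LYP-D3(BJ)/def2-SVP in the gas phase, in electronic energy, above the separated molecules. Alongside it we write a -16.5 kcal/mol reaction energy at ωB97X-D/def2-SVP//B3LYP-D3(BJ)/def2-SVP in the gas phase, in electronic energy, between the separate, relaxed molecules of the two sides. Set against B3LYP-D3(BJ)/def2-SVP, ωB97X-D/def2-SVP//B3LYP-D3(BJ)/def2-SVP raises the barrier, counted from the separated molecules, by 2.6 kcal/mol; both barriers are in electronic energy in the gas phase.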